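What do these two molecules carry at their reacting atoms, and which bonds are new once they have joined?

Read the groups off the drawn reaction: `C[N-:1][N+:5]#[C:3]C(F)(F)F.COC(=O)O[CH:4]=[CH2:6]>>COC(=O)O[C@@H:4]1[N:1](C)[N:5]=[C:3](C(F)(F)F)[CH2:6]1`. As drawn, from left to right, this step is a 1,3-dipolar cycloaddition of a nitrile imine to an alkene.

Take the nitrile imine, `C[N-:1][N+:5]#[C:3]C(F)(F)F`, to begin with. Three atoms stand in a row there: N1, N5 and C3. N1 carries a methyl group and the formal negative charge, N5 carries the formal positive charge, and C3 carries a trifluoromethyl group. N5 and C3 are joined by a triple bond.

The alkene, `COC(=O)O[CH:4]=[CH2:6]`, is a vinyl methyl carbonate. Its double bond joins C4 to C6. C4 holds one hydrogen and an oxygen atom of the carbonate group, and C6 is a methylene end with two hydrogens.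

On the other side stands one molecule, `COC(=O)O[C@@H:4]1[N:1](C)[N:5]=[C:3](C(F)(F)F)[CH2:6]1`, in which C4, N1, N5, C3 and C6 make a ring of five atoms. Two bonds are new. C3-C6 forms between the carbon with the trifluoromethyl group and the methylene end. N1-C4 forms between the nitrogen with the methyl group and the carbon with the carbonate group. No bond is gone outright. C6-C4 drops to a single bond. C3-N5, a triple bond in the reactant, is drawn as a double bond in the product. The formal charges of N1 and N5 are absent from the product. C4 is drawn there as a stereocentre, bonded to hydrogen, oxygen, N1 and C6.

The two levels differ in how the energy is computed, not in the structures: the geometries are those of B3LYP-D3(BJ)/def2-SVP; the comparison is of electronic energies in the gas phase; each reaction energy is taken between the separate, relaxed molecules of the two sides. At B3LYP-D3(BJ)/def2-SVP this step's reaction energy is -74.6 kcal/mol; at ωB97M-V/def2-TZVP it is -79.3 kcal/mol: a shift of -4.7 kcal/mol. Among the 323 steps counted for this class, the same change of level shifts the reaction energy by -5.1 kcal/mol in the median, by -6.4 kcal/mol to -2.9 kcal/mol in eight of ten; among those counted, this step lies inside that span. Given a further step of the class, take 5.1 kcal/mol off its reaction energy at B3LYP-D3(BJ)/def2-SVP to estimate the one at ωB97M-V/def2-TZVP; 2.2 kcal/mol is the margin, as far as that span reaches from the median; it is the shift's spread that the margin measures: how near either level comes to the true value is another matter. Applied to this step, the rule turns -74.6 kcal/mol into -79.7 kcal/mol (less 5.1 kcal/mol), where ωB97M-V/def2-TZVP gives -79.3 kcal/mol; the difference, 0.4 kcal/mol, is inside the margin.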